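Partner A is `[CH2:4]=[N+:9]=[N-:2]`, which bears N2, C4 and N9, and partner B is `CC[C:5]#[C:3]C(=O)OC`, which bears C3 and C5. The frontier orbitals come into view at once: the calculation places the HOMO of partner A at -6.1 eV at B3LYP-D3(BJ)/def2-SVP and the LUMO of partner B at -1.0 eV at B3LYP-D3(BJ)/def2-SVP. In the opposite pairing stand the HOMO of partner B at -7.4 eV at B3LYP-D3(BJ)/def2-SVP and the LUMO of partner A at -1.4 eV at B3LYP-D3(BJ)/def2-SVP. Which pairing lies closer in energy? Here the gap from the HOMO of partner B to the LUMO of partner A at B3LYP-D3(BJ)/def2-SVP, 6.0 eV, is larger than the gap from the HOMO of partner A to the LUMO of partner B at B3LYP-D3(BJ)/def2-SVP, 5.1 eV.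

The drawn structures set out what has to happen. In partner A the methylene carbon C4 is joined to the central nitrogen N9, which carries the formal positive charge, and N9 is joined to the terminal nitrogen N2, which carries the formal negative charge. In partner B the alkyne carbon C3 bears the methyl ester group and C5 bears the ethyl group. Two new bonds are required. C4-C3 forms at the ester-bearing carbon, and N2-C5 forms at the ethyl-bearing carbon. C3-C5 drops to a double bond, and C4-N9 drops to a single bond. The product is `CCC1=C(C(=O)OC)CN=N1`, and its ring holds five atoms.

How close have the two pairs of atoms come at the saddle point? The optimised structure has 2.26 Å for C4-C3 and 2.44 Å for N2-C5 at the transition state. For reference, the finished ring shows a C4-C3 distance of 1.49 Å at the product end of the path and an N2-C5 distance of 1.44 Å. How far has the bonding itself changed? For what follows, the bond orders are of Wiberg's kind, in the IAO basis and the charges are IAO charges, at B3LYP-D3(BJ)/def2-SVP. By that count, on average the two forming bonds stand at 23% of their change in bond order at the transition state, and the saddle point is early. As for the course of the path, the path runs in one stage.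

Which partner gives electrons at this point? In the computed charges, partner A has given up 0.12 e of charge at the transition state.

What does it cost to bring each partner into the shape it has at the saddle point? An energy is now needed, and what follows is free energy (harmonic, 1 atm) at ωB97M-V/def2-TZVP on geometries from B3LYP-D3(BJ)/def2-SVP in the gas phase wherever nothing else is named, with each barrier counted from the complex of the two partners. On the question of shape, the electronic distortion energy of partner B at B3LYP-D3(BJ)/def2-SVP in the gas phase, 10.1 kcal/mol, is smaller than that of partner A, 13.3 kcal/mol. Against these costs stands an electronic interaction energy of -13.2 kcal/mol between the two distorted partners at the transition state at B3LYP-D3(BJ)/def2-SVP in the gas phase.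

How high is the barrier, then, and how does the figure depend on the method chosen? With the geometries kept fixed, the barrier in free energy (harmonic, 1 atm) above the complex of the two partners in the gas phase, always with the saddle point and the minima on both sides as optimised at B3LYP-D3(BJ)/def2-SVP, comes to 20.1 kcal/mol at B3LYP-D3(BJ)/def2-SVP, 18.5 kcal/mol at B3LYP-D3(BJ)/6-31G(d), 20.9 kcal/mol at B3LYP-D3(BJ)/def2-TZVP, 22.3 kcal/mol at ωB97X-D/6-311+G(d,p) and 21.2 kcal/mol at ωB97M-V/def2-TZVP. Where does the step end? The ring closure arrives at a reaction energy of -49.2 kcal/mol in free energy (harmonic, 1 atm) between the minima at the two ends of the path at ωB97M-V/def2-TZVP//B3LYP-D3(BJ)/def2-SVP in the gas phase.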